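Which bonds have to go? I read them off the reaction as drawn: `COC(=O)[C:8]1=[C:7](C(=O)OC)[CH2:4][S:2](=O)(=O)[CH2:9]1>>COC(=O)[C:8]([C:7](C(=O)OC)=[CH2:4])=[CH2:9].O=[S:2]=O`. Two bonds break, C4-S2 and C9-S2. Both hold S2 in the ring. I count that ring in the reactant: S2, C4, C7, C8, C9, five atoms. Ester groups sit on C7 and on C8. S2 carries its two oxygens and leaves with them.

Then the carbons. C4-C7 rises to a double bond. C8-C9 rises to a double bond. C7-C8 drops to a single bond. So the ring opens to a chain of four carbons, C4, C7, C8, C9, and a separate small molecule appears. I have the whole change now.

As drawn, from left to right, this step is a cheletropic loss of sulfur dioxide from a 3-sulfolene to a diene.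

Now the calculation. I have one set of structures: the saddle point and the minima on both sides, optimised at B3LYP-D3(BJ)/def2-SVP. Every other level here is a single point on those geometries. There are three: M06-2X/6-311+G(d,p), PBE0-D3(BJ)/def2-SVP and ωB97X-D/def2-TZVP. I keep that order throughout.

Two questions stand open. What does each of those levels do to the barrier of the geometry's own level? And how high is the barrier at each?

I fix the terms before any energy: energies are given in electronic energy at B3LYP-D3(BJ)/def2-SVP in the gas phase, unless something else is named, and a barrier is counted from the reactant at its lowest located minimum.

Shifts come next. The first single point changes functional and basis set at once. Going from B3LYP-D3(BJ)/def2-SVP to M06-2X/6-311+G(d,p)//B3LYP-D3(BJ)/def2-SVP, in electronic energy in the gas phase, raises the barrier, counted from the reactant at its lowest located minimum, by 8.0 kcal/mol. The second single point keeps the basis set of the geometry's own level. Going from B3LYP-D3(BJ)/def2-SVP to PBE0-D3(BJ)/def2-SVP//B3LYP-D3(BJ)/def2-SVP, in electronic energy in the gas phase, raises the barrier, counted from the reactant at its lowest located minimum, by 7.9 kcal/mol. The third has another functional and another basis set again. Going from B3LYP-D3(BJ)/def2-SVP to ωB97X-D/def2-TZVP//B3LYP-D3(BJ)/def2-SVP, in electronic energy in the gas phase, raises the barrier, counted from the reactant at its lowest located minimum, by 14.8 kcal/mol.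

Now the barriers themselves, in the same order. I anchor on the optimised structures, where the step has a 21.3 kcal/mol barrier in electronic energy above the reactant at its lowest located minimum at B3LYP-D3(BJ)/def2-SVP in the gas phase. The first single point comes out with a 29.3 kcal/mol barrier in electronic energy above the reactant at its lowest located minimum at M06-2X/6-311+G(d,p)//B3LYP-D3(BJ)/def2-SVP in the gas phase. The second carries a 29.1 kcal/mol barrier in electronic energy above the reactant at its lowest located minimum at PBE0-D3(BJ)/def2-SVP//B3LYP-D3(BJ)/def2-SVP in the gas phase. The third shows a 36.1 kcal/mol barrier in electronic energy above the reactant at its lowest located minimum at ωB97X-D/def2-TZVP//B3LYP-D3(BJ)/def2-SVP in the gas phase.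

That leaves the two sides of the step. What separates the relaxed molecules on the left from those on the right? I go through the same four levels. At the start stands a reaction energy in electronic energy between the separate, relaxed molecules of the two sides at B3LYP-D3(BJ)/def2-SVP in the gas phase that comes to 6.3 kcal/mol. The first single point has a reaction energy in electronic energy between the separate, relaxed molecules of the two sides at M06-2X/6-311+G(d,p)//B3LYP-D3(BJ)/def2-SVP in the gas phase that comes to 10.8 kcal/mol. The second has a reaction energy in electronic energy between the separate, relaxed molecules of the two sides at PBE0-D3(BJ)/def2-SVP//B3LYP-D3(BJ)/def2-SVP in the gas phase that comes to 17.8 kcal/mol. The third closes with a reaction energy in electronic energy between the separate, relaxed molecules of the two sides at ωB97X-D/def2-TZVP//B3LYP-D3(BJ)/def2-SVP in the gas phase that comes to 16.5 kcal/mol.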